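The forecaster's first thought would go to a hydrogen on boron and a hydrogen on nitrogen. The step on the page is `[BH3-:1][NH3+:8].FC(F)(F)[C:6](c1ccccc1Cl)=[O:5]>>[BH2:1][NH2:8].FC(F)(F)[C@@H:6](c1ccccc1Cl)[OH:5]`. The step drawn here, read from left to right, is a transfer of two hydrogens from an amine borane to a carbonyl group. Partner A is `[BH3-:1][NH3+:8]`, which bears B1, H1, H8 and N8, and partner B is `[O:5]=[C:6](c1ccccc1Cl)C(F)(F)F`, which bears O5 and C6. On the left, B1 and N8 are bonded to each other, H1 sits on B1 and H8 sits on N8. C6 is a carbonyl carbon bonded to O5, to a trifluoromethyl group and to a benzene ring, and that ring has a chlorine on the atom next to its point of attachment. Across the arrow, H1-C6 and H8-O5 form, while B1-H1 and H8-N8 break. C6-O5 drops to a single bond. The products are `BN` and the alcohol `O[C@H](c1ccccc1Cl)C(F)(F)F`.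

The forecaster expected H1 to travel as a hydride to C6 and H8 to travel as a proton to O5. It reasoned that the polar carbonyl would assist both transfers. The forecaster argued that the trifluoromethyl group would drain electron density from C6 and ease the hydride attack. The chlorinated ring should also withdraw somewhat. The forecaster reasoned that its ortho chlorine would twist it out of conjugation with the carbonyl. Both effects should make the barrier smaller than for an unactivated ketone.

For the geometry, the forecaster expected H1 to be well across at the transition state with H8 still mostly on N8. It reasoned that O5 would become basic only as H1 arrived. B1-H1 should therefore be clearly stretched. H8-O5 should still be long at that point. The forecaster judged the carbonyl well activated and the energy release modest. The forecaster concluded that the transition state should be central.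

Now the calculated structures, and boron is the place to start. On the boron side, the optimised path has B1-H1 measuring 1.23 Å at the reactant end of the path and B1-H1 measuring 1.37 Å at the transition state. The forecast of 1.35 Å for B1-H1 was 0.02 Å too short, which counts as a hit.

The oxygen end comes next, where the computed geometry has H8-O5 measuring 1.43 Å. The forecast of 1.45 Å for H8-O5 was 0.02 Å too long, which counts as a hit. At the close of the path the same contact stands at H8-O5 measuring 0.97 Å at the product end of the path.

The nitrogen end has H8-N8 measuring 1.02 Å at the reactant end of the path and H8-N8 measuring 1.12 Å at the transition state. At the carbon end the path offers H1-C6 measuring 1.42 Å and H1-C6 measuring 1.10 Å at the product end of the path.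

With the geometry in hand, the energy is the next question. Energies are given in electronic energy with zero-point energy at ωB97M-V/def2-TZVP//B3LYP-D3(BJ)/def2-SVP in the gas phase, unless something else is named, and a barrier is counted from the separated molecules. The step as a whole comes out at a -30.8 kcal/mol reaction energy in electronic energy with zero-point energy between the separate, relaxed molecules of the two sides at ωB97M-V/def2-TZVP//B3LYP-D3(BJ)/def2-SVP in the gas phase. The climb inside the complex is a barrier of 7.6 kcal/mol in electronic energy with zero-point energy above the complex of the two partners at ωB97M-V/def2-TZVP//B3LYP-D3(BJ)/def2-SVP in the gas phase. Next comes a barrier of -0.8 kcal/mol in electronic energy with zero-point energy above the separated molecules at ωB97M-V/def2-TZVP//B3LYP-D3(BJ)/def2-SVP in the gas phase. The blind forecast of 22.0 kcal/mol for the barrier in electronic energy with zero-point energy above the separated molecules at ωB97M-V/def2-TZVP//B3LYP-D3(BJ)/def2-SVP in the gas phase was 22.8 kcal/mol too high. Counted from the separated molecules this barrier is negative: the two first bind to a complex 8.4 kcal/mol below them, and the saddle point still lies below where they started.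

What does it cost to bend each molecule into its transition-state shape? The electronic distortion energy of partner A at B3LYP-D3(BJ)/def2-SVP in the gas phase, 17.5 kcal/mol, is larger than that of partner B, 14.2 kcal/mol. Set against that cost stands an electronic interaction energy of -38.1 kcal/mol between the two distorted partners at the transition state at B3LYP-D3(BJ)/def2-SVP in the gas phase.

Which orbitals face each other across the pair? The gap from the HOMO of partner A to the LUMO of partner B at B3LYP-D3(BJ)/def2-SVP, 4.9 eV, is smaller than the gap from the HOMO of partner B to the LUMO of partner A at B3LYP-D3(BJ)/def2-SVP, 7.5 eV.

Charge and bonds remain to be read. Charges are IAO charges and bond orders are Wiberg bond orders in the IAO basis, at B3LYP-D3(BJ)/def2-SVP. Between the two molecules, partner A has given up 0.31 e of charge at the transition state, and partner B has taken up 0.31 e of charge at the transition state. Atom by atom, the boron centre carries B1 with a charge of -0.34 e at the reactant end of the path and B1 with a charge of -0.16 e at the transition state. The oxygen carries O5 with a charge of -0.39 e at the reactant end of the path and O5 with a charge of -0.52 e at the transition state. For the hydrogen leaving boron the path has H1 with a charge of -0.06 e at the reactant end of the path and H1 with a charge of 0.04 e at the transition state. For the hydrogen leaving nitrogen it has H8 with a charge of 0.29 e at the reactant end of the path and H8 with a charge of 0.29 e at the transition state.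

Then the bonds themselves, at the saddle point of the path. The bond order of H1-C6 at the transition state, 0.40, is larger than that of H8-O5, 0.24. The bond order of H8-N8 at the transition state, 0.65, is larger than that of B1-H1, 0.51. The boron-nitrogen link and the carbon-oxygen link show a bond order of 0.90 for B1-N8 at the transition state and a bond order of 1.41 for C6-O5.

How far has each bond come? On the hydrogen that leaves boron, B1-H1 has made 46% of its change in bond order, and H1-C6 has made 43% of its change in bond order. On the hydrogen that leaves nitrogen, H8-O5 has made 28% of its change in bond order, and H8-N8 has made 28% of its change in bond order. Along the path H8-O5 and H8-N8 change together. The path has a single stage. The four forming and breaking bonds have made 36% of their change in bond order on average at the transition state. The blind forecast that the transition state would be central does not hold: the transition state is early.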